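Notes for later. Groups at the reacting atoms, straight off the drawing `O=[S@:2](c1ccoc1)[O:7][CH2:9][CH:4]=[CH2:8]>>O=[S@@:2](c1ccoc1)([CH2:8][CH:4]=[CH2:9])=[O:7]`: sulfur S2 carries a furan ring, joined through a ring carbon with no bond to the ring oxygen, plus an unlabelled oxo oxygen and O7, and O7 carries the allyl chain. As drawn, from left to right, this step is a [2,3] rearrangement of an allyl sulfinate to an allyl sulfone.

Left side, the allyl sulfinate `[CH2:8]=[CH:4][CH2:9][O:7][S@:2](=O)c1ccoc1`: O7 has single bonds to S2 and to C9. C9 is a methylene, C4 bears one hydrogen, and C8 is the methylene end, joined to C4 by the double bond of the chain. Right side, the allyl sulfone `[CH2:9]=[CH:4][CH2:8][S:2](=O)(=[O:7])c1ccoc1`: S2 has two doubly bonded oxygens, O7 among them, and the chain hangs on S2 through C8. C9 is now the methylene end. Check the bonds one at a time. The new bond is C8-S2, and C9-O7 is lost. C4-C9 rises to a double bond, C8-C4 drops to a single bond, and O7-S2 rises to a double bond. The chain is attached at its opposite end on the right side, and to sulfur, with oxygen carrying no carbon at all. At the transition state the reacting atoms form a ring of five atoms.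

Electronic energies in the gas phase are used throughout; by reaction energy is meant the difference between the reactant and the product, each at its lowest located minimum; the geometries come from B3LYP-D3(BJ)/def2-SVP and stay the same at both levels. At M06-2X/def2-TZVP this step's reaction energy is -9.8 kcal/mol; at ωB97M-V/def2-TZVP it is -12.0 kcal/mol; the shift is -2.2 kcal/mol. For this class (97 counted steps), the median shift is -2.1 kcal/mol, with eight of ten between -2.4 kcal/mol and -1.8 kcal/mol; this step, one of those counted, lies inside that span. For a further step in this class, take 2.1 kcal/mol off its reaction energy at M06-2X/def2-TZVP to estimate the one at ωB97M-V/def2-TZVP, with a margin of 0.3 kcal/mol, as far as that span reaches from the median; such a margin covers the move from one level to the other and says nothing of the error left at the second. Worked on this step, -9.8 kcal/mol less 2.1 kcal/mol makes -11.9 kcal/mol, where ωB97M-V/def2-TZVP gives -12.0 kcal/mol; the difference, 0.1 kcal/mol, is inside the margin.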